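On seeing `C1C[N+:9]([O-:2])=[CH:1]C1.C[C:3](C)=[CH:8][N+](=O)[O-]>>C[C:3]1(C)[O:2][N:9]2CCC[C@@H:1]2[C@@H:8]1[N+](=O)[O-]`, the forecaster mistook C1 for the nucleophilic end of the dipole, which in a nitrone is the oxygen, and mistook the nitro-bearing carbon C8 for the electrophilic end of the alkene, which is the far carbon, C3. The step drawn here, read from left to right, is a 1,3-dipolar cycloaddition of a nitrone to an alkene. Partner A is `[O-:2][N+:9]1=[CH:1]CCC1`, which bears C1, O2 and N9, and partner B is `C[C:3](C)=[CH:8][N+](=O)[O-]`, which bears C3 and C8. Partner A is a ring of five atoms: N9 carries O2, which has the formal negative charge, and a double bond joins N9 to C1, while three methylene groups close the ring. Partner B is a short open chain: C3 carries two methyl groups, C8 carries the nitro group and one hydrogen, and a double bond joins C3 to C8. Two bonds form, C1-C8 and O2-C3, and a new ring of five atoms closes through O2, N9, C1, C8 and C3. That new ring is fused at N9 and C1 to the ring already present. C1-N9 drops to a single bond, and C8-C3 drops to a single bond. In the product the nitro group stays on C8, both methyl groups stay on C3, and O2 ends up bonded to C3 and N9.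

The forecaster reasoned that the nitro group would make the alkene a good partner for the dipole. It thought that the two methyl groups on C3 would push the barrier up at the forming carbon-oxygen bond, and it weighed these two effects against each other to reach its figure for the barrier. On its mistaken view of the nucleophilic and electrophilic ends, it expected the strong polarisation to bring C1 to C8 well ahead of the oxygen, which would leave C1-C8 the shorter of the two forming bonds. It expected the oxygen to trail behind, with the methyl groups on C3 delaying it further. The forecaster concluded that one bond would be fairly advanced and the other barely begun. The forecaster judged that an exothermic reaction with such a pair of bonds would have an early transition state.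

The first thing a synthetic chemist asks of a computed result is how high the climb is. Energies are given in electronic energy with zero-point energy at ωB97M-V/def2-TZVP//B3LYP-D3(BJ)/def2-SVP in the gas phase and a barrier is counted from the separated molecules, unless something else is named. The path studied here is the endo one, and the reacting atoms form a ring of five at its transition state. On the geometries optimised at B3LYP-D3(BJ)/def2-SVP, the saddle point's and those of the minima on both sides, the barrier in electronic energy with zero-point energy above the separated molecules in the gas phase comes to 10.4 kcal/mol at B3LYP/6-31G(d), 4.7 kcal/mol at M06-2X/def2-TZVP and 4.0 kcal/mol at ωB97M-V/def2-TZVP. The blind forecast of 12.0 kcal/mol for the barrier in electronic energy with zero-point energy above the separated molecules at ωB97M-V/def2-TZVP//B3LYP-D3(BJ)/def2-SVP in the gas phase turned out 8.0 kcal/mol too high. Taking the step from one side to the other, the calculation arrives at a reaction energy that comes to -29.3 kcal/mol in electronic energy with zero-point energy between the separate, relaxed molecules of the two sides at ωB97M-V/def2-TZVP//B3LYP-D3(BJ)/def2-SVP in the gas phase. The saddle point carries a single imaginary frequency of 408i cm-1, and the path has a single stage.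

Next comes the matter of how the two molecules pair up. Setting one partner's filled orbital against the other's empty one, the gap from the HOMO of partner A to the LUMO of partner B at B3LYP-D3(BJ)/def2-SVP, 3.5 eV, is smaller than the gap from the HOMO of partner B to the LUMO of partner A at B3LYP-D3(BJ)/def2-SVP, 7.3 eV. Bending both molecules into their saddle-point shapes carries a price. The electronic distortion energy of partner A at B3LYP-D3(BJ)/def2-SVP in the gas phase, 15.2 kcal/mol, is smaller than that of partner B, 18.8 kcal/mol. Against that price stands an electronic interaction energy of -35.9 kcal/mol between the two distorted partners at the transition state at B3LYP-D3(BJ)/def2-SVP in the gas phase.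

Then the geometry, one new bond at a time. The calculation sets a C1-C8 distance of 1.54 Å at the product end of the path beside a C1-C8 distance of 2.24 Å at the transition state. The forecast of 2.10 Å for C1-C8 turned out 0.14 Å too short, which counts as a hit. The second new bond comes out with an O2-C3 distance of 1.42 Å at the product end of the path and an O2-C3 distance of 1.83 Å at the transition state. The forecast of 2.60 Å for O2-C3 turned out 0.77 Å too long. In the motion across the saddle point, C1-C8 makes up 41% of the stretching of the two forming bonds in the imaginary mode, and O2-C3 makes up 59% of the stretching of the two forming bonds in the imaginary mode.

That leaves the look of the transition state. By bond order is meant the Wiberg bond order in the IAO basis, by charge the IAO charge, at B3LYP-D3(BJ)/def2-SVP. Among the bonds that the two partners bring along, the optimised structure has C1-N9 with a bond order of 1.38 at the transition state, C8-C3 with a bond order of 1.25 and O2-N9 with a bond order of 1.14. How far have the two new bonds come? The same structure has C1-C8 with a bond order of 0.34 and O2-C3 with a bond order of 0.52. C1-C8 stands at 34% of its change in bond order, and O2-C3 stands at 54% of its change in bond order. On average the two forming bonds stand at 44% of their change in bond order. The blind forecast that the transition state would be early does not hold: this is a central transition state.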